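What sits on the reacting atoms? In the substrate `c12c(ccc(c1)Cl)c(c(Cl)[nH]2)/[CH:2]=[N:11]/c1ccc(F)cc1`, C2 carries one hydrogen and a dichloroindole ring, and N11 carries a fluorophenyl ring. In the propanal proline enamine `C1CC[N:5]([C@@H]1[C:10](=O)[OH:8])/[CH:3]=[CH:9]\C`, C9 carries a methyl group and C3 is bonded to N5, the ring nitrogen of the proline unit. The ring carbon next to N5 bears C10, the acid carbon, with O8 and H8. The product is `[nH]1c2c(ccc(c2)Cl)c([C@H:2]([C@@H:9](C)/[CH:3]=[N+:5]2/[C@H]([C:10](=O)[O-:8])CCC2)[NH:11]c2ccc(cc2)F)c1Cl`, with a positive charge on N5 and a negative charge on O8. The change drawn is an addition of a proline enamine to an imine. Which bonds have to change? C2-C9 and N11-H8 form, and H8-O8 breaks. C3-C9 and N11-C2 each drop to a single bond, and N5-C3 becomes a double bond.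

What should the barrier be? The forecaster reasoned that the chloroindole would donate into C2 and leave the imine not especially electrophilic. It reasoned that the enamine would be a good donor. The forecaster reasoned that attraction between the two partners would pull the saddle point down, and it expected that point to lie above the isolated molecules. For the whole step the forecaster reasoned that trading a carbon-carbon pi bond for a sigma bond would pay, and that forming N11-H8 would pay as well. The forecaster thought that charge separation and lost conjugation would cost energy, and it expected close contact of the two charges to recover part of this. It expected a downhill result.

A number needs its terms: counting starts at the separated molecules, with gas-phase electronic energy, where nothing else is named. Both energies and geometries come from a neural network potential named OrbMol v2. How high is the saddle point on those terms? The calculation gives a 5.0 kcal/mol barrier above the separated molecules, in electronic energy. The blind forecast of 4.0 kcal/mol for the barrier in electronic energy above the separate molecules turned out 1.0 kcal/mol too low. The barrier belongs to a single starting conformer.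

What happens when free energy replaces electronic energy, with low modes treated after Grimme? That treatment places each vibration between an oscillator and a free rotor, and the softer the vibration, the closer to the rotor. The barrier counted from the separated molecules grows by 17.6 kcal/mol as free energy (Grimme's treatment of low modes, 1 atm and 298 K) is used instead of electronic energy. The same saddle point then carries a 22.6 kcal/mol barrier above the separated molecules, in free energy.

From where is the count taken? A second zero exists, the two partners bound to each other. The electronic barrier is 11.2 kcal/mol higher from the two partners' complex than from the separated molecules. That zero gives a 16.2 kcal/mol barrier above the complex of the two partners, in electronic energy. It also gives an 18.4 kcal/mol barrier above the two partners' complex, in free energy.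

And where does the step lead? This step has a reaction energy of -9.4 kcal/mol between the isolated, relaxed molecules of the two sides, in electronic energy. The blind forecast of -12.0 kcal/mol for the reaction energy in electronic energy between the isolated, relaxed molecules of the two sides ended up 2.6 kcal/mol too low. The same step shows a reaction energy of 1.7 kcal/mol between the minima at either end (from the complex, not from the separate molecules), in electronic energy. The potential was fitted to ωB97M-V in def2-TZVPD. A fit to DFT on similar steps lowered the energy of the saddle point by three tenths of a kcal/mol.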